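Note to self, on what "the barrier" means for this one step: `Fc1cc(F)cc([C:6]2=[CH:9][C@@H:4]3O[C@H:7]2[CH:3]=[CH:5]3)c1>>Fc1cc(F)cc([C:6]#[CH:9])c1.o1[cH:4][cH:5][cH:3][cH:7]1`.

Read the drawing first. C6 carries the difluorophenyl group and is double-bonded to C9, which carries only a hydrogen. C6 is bonded to bridgehead C7, and C9 to bridgehead C4. An oxygen bridges C4 and C7, and the C5-C3 double bond links them on the other side.

As drawn, from left to right, this step is a retro-Diels-Alder loss of an alkyne from a 7-oxanorbornadiene to a furan.

C4-C9 and C7-C6 are the two bonds that break. C6-C9 becomes a triple bond as drawn, and the aryl group stays on C6. C4-C5 and C3-C7 gain double-bond character, and C5-C3 drops to a single bond. The oxygen, C4, C5, C3 and C7 make up the five-membered ring of furan.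

The forecaster reasoned that two ring bonds would be traded for one new pi bond and a stabilised furan ring. It thought that trade should be uphill on the electronic surface. The forecaster expected a concerted path through a cyclic shift of six electrons. The developing furan ring should ease the barrier. The difluorophenyl group on C6 should lower it further through conjugation with the forming triple bond.

Now for numbers. Convention first: the level is ωB97M-V/def2-TZVP//B3LYP-D3(BJ)/def2-SVP in the gas phase and the energies are given in electronic energy, unless something else is named; a barrier is counted from the reactant at its lowest located minimum.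

The saddle point lies at a barrier in electronic energy above the reactant at its lowest located minimum at ωB97M-V/def2-TZVP//B3LYP-D3(BJ)/def2-SVP in the gas phase that comes to 41.5 kcal/mol. The blind forecast of 30.0 kcal/mol for the barrier in electronic energy above the reactant at its lowest located minimum at ωB97M-V/def2-TZVP//B3LYP-D3(BJ)/def2-SVP in the gas phase was 11.5 kcal/mol too low.

Same saddle point, other kinds of energy. The first correction brings a barrier in electronic energy with zero-point energy above the reactant at its lowest located minimum at ωB97M-V/def2-TZVP//B3LYP-D3(BJ)/def2-SVP in the gas phase that comes to 38.7 kcal/mol. Next on the ladder stands a barrier in enthalpy above the reactant at its lowest located minimum at ωB97M-V/def2-TZVP//B3LYP-D3(BJ)/def2-SVP in the gas phase that comes to 39.3 kcal/mol. Then comes a barrier in free energy (harmonic, 1 atm) above the reactant at its lowest located minimum at ωB97M-V/def2-TZVP//B3LYP-D3(BJ)/def2-SVP in the gas phase that comes to 37.4 kcal/mol. Treating the soft vibrations another way yields a barrier in free energy (low modes after Grimme, 1 atm) above the reactant at its lowest located minimum at ωB97M-V/def2-TZVP//B3LYP-D3(BJ)/def2-SVP in the gas phase that comes to 37.9 kcal/mol.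

The standard state of a free energy for a dissolved species is a fixed reference concentration of that species, the amount per volume to which the value refers. The switch of reference state gives a barrier in free energy (harmonic, 1 M) above the reactant at its lowest located minimum at ωB97M-V/def2-TZVP//B3LYP-D3(BJ)/def2-SVP in the gas phase that comes to 37.4 kcal/mol. With the soft vibrations treated the other way, the calculation has a barrier in free energy (low modes after Grimme, 1 M) above the reactant at its lowest located minimum at ωB97M-V/def2-TZVP//B3LYP-D3(BJ)/def2-SVP in the gas phase that comes to 37.9 kcal/mol.

Now keep the geometries and swap the method: the barrier in electronic energy above the reactant at its lowest located minimum in the gas phase, always with the saddle point and the minima on both sides as optimised at B3LYP-D3(BJ)/def2-SVP, comes to 35.0 kcal/mol at B3LYP-D3(BJ)/def2-SVP, 36.2 kcal/mol at B3LYP-D3(BJ)/6-31G(d), 37.8 kcal/mol at M06-2X/6-311+G(d,p), 42.3 kcal/mol at ωB97X-D/def2-SVP and 41.5 kcal/mol at ωB97M-V/def2-TZVP.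

Taking the shifts one at a time, in electronic energy in the gas phase, the change from B3LYP-D3(BJ)/def2-SVP to B3LYP-D3(BJ)/6-31G(d)//B3LYP-D3(BJ)/def2-SVP raises the barrier, counted from the reactant at its lowest located minimum, by 1.2 kcal/mol. Next, in electronic energy in the gas phase, the change from B3LYP-D3(BJ)/def2-SVP to M06-2X/6-311+G(d,p)//B3LYP-D3(BJ)/def2-SVP raises the barrier, counted from the reactant at its lowest located minimum, by 2.8 kcal/mol. The third one to note: in electronic energy in the gas phase, the change from B3LYP-D3(BJ)/def2-SVP to ωB97X-D/def2-SVP//B3LYP-D3(BJ)/def2-SVP raises the barrier, counted from the reactant at its lowest located minimum, by 7.3 kcal/mol.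

Where does the step lead? The path shows a reaction energy in electronic energy between the minima at the two ends of the path at ωB97M-V/def2-TZVP//B3LYP-D3(BJ)/def2-SVP in the gas phase that comes to 10.3 kcal/mol. The path has a reaction energy in electronic energy between the minima at the two ends of the path at B3LYP-D3(BJ)/def2-SVP in the gas phase that comes to 7.0 kcal/mol. The step reaches a reaction energy in electronic energy between the separate, relaxed molecules of the two sides at ωB97M-V/def2-TZVP//B3LYP-D3(BJ)/def2-SVP in the gas phase that comes to 14.9 kcal/mol. The blind forecast of 10.0 kcal/mol for the reaction energy in electronic energy between the separate, relaxed molecules of the two sides at ωB97M-V/def2-TZVP//B3LYP-D3(BJ)/def2-SVP in the gas phase was 4.9 kcal/mol too low.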